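`C[CH2:7][OH:8].C1COC(C[CH:5]=[O:6])O1>>C[CH:7]=[O:8].C1COC(C[CH2:5][OH:6])O1`

`C[CH2:7][OH:8].c1coc(C[CH:5]=[O:6])n1>>C[CH:7]=[O:8].c1coc(C[CH2:5][OH:6])n1`

As drawn, from left to right, either reaction is an uncatalysed transfer of two hydrogens from an alcohol to a carbonyl group.

One change separates the structures: the ring on the aldehyde. The 1,3-dioxolan-2-yl member carries a saturated five-membered ring of two oxygens and three carbons, attached through the carbon between the two oxygens. The oxazol-2-yl member carries a five-membered ring of one oxygen, one nitrogen and three carbons, with two ring double bonds as drawn, attached through the carbon between oxygen and nitrogen. Position, in both members: the ring hangs on the methylene carbon, and that methylene is bonded to the carbonyl carbon C5. The changed group therefore stands on no reacting atom, one carbon away from C5. Everything else is shared. The alcohol is ethanol, with H7 on C7 and H8 on O8. The aldehyde has its carbonyl at C5 and O6. H7-C5 forms and H8-O6 forms; H7-C7 breaks and O8-H8 breaks. C7-O8 rises to a double bond, and C5-O6 drops to a single bond. Ethanol ends up as acetaldehyde. Each aldehyde ends up as a primary alcohol, with C5 bearing the former H7 and the hydroxyl group, and its ring untouched.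

The zero of both barriers is the separated molecules; no lower barrier is named where the two lie within 1.0 kcal/mol; each structure is the one optimised at B3LYP-D3(BJ)/def2-SVP, whatever the level of its energy; the kind of energy and the medium stay the same throughout: electronic energy, in the gas phase.

For the 1,3-dioxolan-2-yl member the barrier at M06-2X/def2-TZVP is 25.1 kcal/mol, for the oxazol-2-yl member it is 23.8 kcal/mol, a gap of 1.3 kcal/mol with the oxazol-2-yl member as the lower.

At ωB97M-V/def2-TZVP, the 1,3-dioxolan-2-yl member has a barrier of 26.4 kcal/mol and the oxazol-2-yl member one of 25.4 kcal/mol; at 1.0 kcal/mol apart the two are too close to call.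

The barriers move by +1.3 kcal/mol for the 1,3-dioxolan-2-yl member and by +1.6 kcal/mol for the oxazol-2-yl member between M06-2X/def2-TZVP and ωB97M-V/def2-TZVP; taken as the oxazol-2-yl member's barrier less the 1,3-dioxolan-2-yl member's, the gap is -1.3 kcal/mol at M06-2X/def2-TZVP and -1.0 kcal/mol at ωB97M-V/def2-TZVP, a move of 0.3 kcal/mol.

Over 250 counted pairs, made of 226 reactions of this class, the same change of level moves a barrier by 1.3 kcal/mol in the median and a pair's gap by 0.2 kcal/mol, sizes without sign; eight of ten gaps move by 0.3 kcal/mol or less; 124 of the pairs have a gap that is called at M06-2X/def2-TZVP: at ωB97M-V/def2-TZVP the order is kept in 112 of these, turned round in none and too close to call in 12; this pair is one of those counted.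

With a further pair of the class in view, the gap at M06-2X/def2-TZVP stands for the gap at ωB97M-V/def2-TZVP, give or take 0.3 kcal/mol in eight cases of ten; a single barrier is another matter: its median move, 1.3 kcal/mol, is at least twice the gap's, 0.2 kcal/mol; these numbers leave aside how near either level comes to the truth.

The gap of this pair moves by 0.3 kcal/mol, which lies within the 0.3 kcal/mol that covers eight cases of ten; the oxazol-2-yl member has the lower barrier at M06-2X/def2-TZVP; at ωB97M-V/def2-TZVP the two are too close to call.

How often such an estimate holds was counted on some computed cases of the class; for further cases it may hold less often.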